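`C[N:1](C)Cc1ccco1.N#C[CH2:8][Br:2]`

The amine nitrogen N1 carries two methyl groups and a methylene that links it to a furan ring, a five-membered ring with one oxygen. The partner is small: C8 is a methylene carbon bearing Br2 and a cyano group. The reaction as drawn is `C[N:1](C)Cc1ccco1.N#C[CH2:8][Br:2]>>C[N+:1](C)(Cc1ccco1)[CH2:8]C#N.[Br-:2]`. As drawn, from left to right, this step is a Menshutkin reaction (an amine with an alkyl halide). Two bonds change: N1-C8 forms and C8-Br2 breaks. N1 starts neutral with three carbons on it and ends with four carbons and a positive charge, while Br2 leaves as bromide. The furan ring and the cyano group stand on both sides of the arrow as drawn.

The forecaster reasoned that the cyano group would activate C8 for attack from the side opposite Br2. It expected bromide to be a good leaving group as well. On those two counts the barrier should be lower than that of an unactivated alkyl bromide. The forecaster assumed that no intermediate would appear, so the path should run through one transition state in a single stage. It reasoned that the lone pair of N1 would have to push into the antibonding orbital of C8-Br2 to drive the bromide out. The forecaster concluded that N1-C8 would change before C8-Br2, with the departure of bromide coming behind. Neutral partners would be creating separated charges here. From that the forecaster expected a transition state near the middle of the path, neither like the reactants nor like the product.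

Now to the calculation. Unless something else is named, an energy here is an electronic energy at B3LYP-D3(BJ)/ma-def2-SVP (with p functions on hydrogen) in a conductor-like polarizable continuum model of acetonitrile, and a barrier is counted from the complex of the two partners; the geometries were optimised in that medium too. The bond orders are of Wiberg's kind, in the IAO basis and the charges are IAO charges. Part of the way up, look at N1-C8 and C8-Br2: at 24% of the stretch of the path in which the bonds change the electronic energy at B3LYP-D3(BJ)/ma-def2-SVP (with p functions on hydrogen) in a conductor-like polarizable continuum model of acetonitrile is 6.5 kcal/mol above the complex of the two partners, with N1-C8 at 2.39 Å (bond order 0.17), C8-Br2 at 2.26 Å (0.69).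

Where does the transition state lie? The transition state lies at 40% of the stretch of the path in which the bonds change. The blind forecast that the transition state would be central does not hold: judged by how far the bond changes have come at the transition state, 38% on average (under 40% early, over 60% late), the transition state is early; the per cent of the stretch says where it lies on the way, which is another measure.

The height of this saddle point comes out as a barrier of 14.9 kcal/mol in electronic energy above the complex of the two partners at ωB97M-V/def2-TZVP//B3LYP-D3(BJ)/ma-def2-SVP (with p functions on hydrogen) in a conductor-like polarizable continuum model of acetonitrile. On the path itself, the calculation has a barrier of 8.0 kcal/mol in electronic energy above the complex of the two partners at B3LYP-D3(BJ)/ma-def2-SVP (with p functions on hydrogen) in a conductor-like polarizable continuum model of acetonitrile. The blind forecast of 16.0 kcal/mol for the barrier in electronic energy above the complex of the two partners at B3LYP-D3(BJ)/ma-def2-SVP (with p functions on hydrogen) in a conductor-like polarizable continuum model of acetonitrile lies 8.0 kcal/mol over the calculated value.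

For the shape of the path, the blind forecast that the path would run in one stage holds: the path has a single stage. On the sequence of the two bond changes, the forecast that N1-C8 would change before C8-Br2 along the path has the numbers leaning against it: the bond orders part of the way up put C8-Br2 ahead, though not by enough on every measure for a firm call.

Now N1-C8 and C8-Br2 once more: at 97% of the stretch of the path in which the bonds change the electronic energy at B3LYP-D3(BJ)/ma-def2-SVP (with p functions on hydrogen) in a conductor-like polarizable continuum model of acetonitrile is 14.2 kcal/mol below the complex of the two partners, with N1-C8 at 1.63 Å (bond order 0.85), C8-Br2 at 2.90 Å (0.05). At 97% of that stretch the path is not yet at its end: the energy there lies 9.9 kcal/mol above the minimum at the product end of the path. The calculation closes with a reaction energy in electronic energy between the minima at the two ends of the path at B3LYP-D3(BJ)/ma-def2-SVP (with p functions on hydrogen) in a conductor-like polarizable continuum model of acetonitrile that comes to -24.1 kcal/mol.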